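I begin with the drawing: `CC[N:1](C1CCNCC1)Cc1c(ccc(c1)Cl)C#N.C(=C)[CH2:3][Br:6]>>C=C[CH2:3][N@@+:1](CC)(Cc1cc(Cl)ccc1C#N)C1CCNCC1.[Br-:6]`. N1 carries three groups. One is an ethyl group. One is a methylene group linking N1 to a benzene ring that bears a chlorine and a cyano group. The third group is a saturated ring of six atoms, and one of those ring atoms is a second nitrogen. C3 is a methylene carbon. It carries Br6 and a vinyl group. On the product side, N1 bears four groups and a positive charge, and Br6 is a bromide anion. So N1-C3 forms and C3-Br6 breaks. What happens here is an SN2 attack on an alkyl halide by a tertiary amine.

I take the geometry next. How long is each of the two bonds at the transition state? In the reactant I find C3-Br6 of length 1.96 Å at the reactant end. The optimised saddle point shows N1-C3 at 2.01 Å and C3-Br6 at 2.60 Å at the saddle. In the product I read N1-C3 measuring 1.52 Å at the product end.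

Now I want a second measure of these two bonds. I need a definition here: GFN2-xTB yielded both the charges and the Wiberg bond orders. The saddle point carries a bond order of 0.35 for N1-C3 in the transition structure and a bond order of 0.44 for C3-Br6.

Which partner hands over charge? In the calculation, the substrate has given up charge at the saddle point, and the allyl bromide has taken up charge at the saddle point.

One question remains, and I put it plainly: how high is this saddle point?

OrbMol v2 (a neural network potential) yielded both energies and geometries. For the energy I need one convention: gas-phase free energy (1 atm, 298 K, low modes after Grimme) is meant, counted from the partners' complex, save where noted. For this step the calculation yields a barrier of 36.0 kcal/mol. The barrier is that of one initial conformer. The potential was trained to match ωB97M-V with def2-TZVPD.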